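`CO[C@@H:9]1[CH:7]=[C:4](CC#N)[C:2]1=O`

A methoxy group sits on C9, a cyanomethyl group on C4 and the carbonyl oxygen on C2 of the four-membered ring in `CO[C@@H:9]1[CH:7]=[C:4](CC#N)[C:2]1=O>>CO/[CH:9]=[CH:7]/[C:4](CC#N)=[C:2]=O`. C7 carries a single hydrogen. C9 carries a hydrogen beside its methoxy group; it is the saturated carbon of the ring and the stereocentre of the reactant. The ring double bond lies between C4 and C7. C2 and C9 are neighbours in the ring, so the carbonyl carbon is bonded directly to the carbon that bears the methoxy oxygen.

Setting the two sides of the arrow against each other shows what has to happen. The product has no ring. It is an open chain, a ketene: the methoxy group on C9, a double bond between C9 and C7, a single bond between C7 and C4, and a cumulated pair of double bonds running from C4 through C2 to the oxygen. C2-C9 breaks, and the ring opens. No pair of atoms that is unbonded in the reactant is bonded in the product. The remaining three changes move double bonds along the chain of C2, C4, C7 and C9. The stereocentre at C9 is gone in the product, where C9 is an alkene carbon bearing the methoxy group and one hydrogen. The new alkene is drawn trans: the methoxy group and C4 stand on opposite sides of C7-C9. The cyanomethyl group stays on C4 throughout, and its cyano group takes part in none of these changes.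

How high is the saddle point between these two structures?

No structure was relaxed in a solvent: each number there rests on single points at the gas-phase geometries and is set against the gas phase; energies are electronic, at B3LYP-D3(BJ)/def2-SVP, the barrier counted from the minimum at the reactant end of the path; 0.5 kcal/mol or less counts as about the same. The calculation finds for this ring opening a barrier of 22.7 kcal/mol in the gas phase. C9 bears the methoxy oxygen in both structures as drawn. In the conductor-like model acetonitrile lowers the barrier by 0.1 kcal/mol and toluene leaves it unchanged to the tenth of a kcal/mol: both count as about the same as in the gas phase. In SMD acetonitrile raises the barrier by 0.4 kcal/mol and toluene raises it by 0.6 kcal/mol: the first counts as about the same as in the gas phase. The methylene of the cyanomethyl group stands between C4 and the cyano group. For toluene SMD leaves the barrier 0.6 kcal/mol above the conductor-like model's, the larger of the two gaps between the models. By charge is meant the IAO charge. The labelled atoms are the carbonyl carbon C2, the ring carbon C4 with the cyanomethyl group, the ring carbon C7 with its hydrogen and the ring carbon C9 with the methoxy group; C2-C9 breaks, C2-C4 and C7-C9 each rise to a double bond, and C4-C7 drops to a single bond. At the transition state the labelled atoms bear about as much charge, signs aside, as at the reactant end of the path. In every 100 steps computed alike whose labelled atoms bear about as much charge, signs aside, at the transition state, acetonitrile in the conductor-like model lowers the barrier in 51, raises it in 16 and leaves it about the same in 33: this step belongs to the 33 with about the same barrier; in SMD acetonitrile leaves this step's barrier about the same.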